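`[H]/[N:8]=[CH:3]\CN.C[CH:2](C)[CH3:1]`

Six atoms make up the ring at the saddle point of this step: C1, C2, H2, C3, N8 and H1. Before anything can be said of that ring, the reaction itself has to be on the table: `[H]/[N:8]=[CH:3]\CN.C[CH:2](C)[CH3:1]>>C[C:2](C)=[CH2:1].NC[CH2:3][NH2:8]`. Comparing the two sides, C2-H2 breaks and C1-H1 breaks, while H2-C3 forms and H1-N8 forms. C2-C1 rises to a double bond, and C3-N8 drops to a single bond.

What has to be known next? First, where the saddle point was found. It and the minima on both sides were optimised at B3LYP-D3(BJ)/def2-SVP, and every other level named here is a single point on those geometries. Energies are given in electronic energy at B3LYP-D3(BJ)/def2-SVP in the gas phase, unless something else is named, and a barrier is counted from the separated molecules.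

How high, then, is the saddle point? The calculation gives a 42.6 kcal/mol barrier in electronic energy above the separated molecules at B3LYP-D3(BJ)/def2-SVP in the gas phase. And what separates the two sides of the reaction? Here stands a reaction energy in electronic energy between the separate, relaxed molecules of the two sides at B3LYP-D3(BJ)/def2-SVP in the gas phase that comes to 6.2 kcal/mol.

Can one level speak for this step? Three questions go to each further level: what barrier, what reaction energy, what shift against the geometry's own level?

Start with the level whose name differs from the geometry's own by the dispersion term alone, B3LYP/def2-SVP. Its single point yields a 49.0 kcal/mol barrier in electronic energy above the separated molecules at B3LYP/def2-SVP//B3LYP-D3(BJ)/def2-SVP in the gas phase. For the two sides, it yields a reaction energy in electronic energy between the separate, relaxed molecules of the two sides at B3LYP/def2-SVP//B3LYP-D3(BJ)/def2-SVP in the gas phase that comes to 6.0 kcal/mol. Set against B3LYP-D3(BJ)/def2-SVP, B3LYP/def2-SVP//B3LYP-D3(BJ)/def2-SVP raises the barrier, counted from the separated molecules, by 6.4 kcal/mol, both in electronic energy in the gas phase.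

The remaining two levels share a basis set, another one than the geometry's. What does M06-2X/def2-TZVP report? Its single point yields a 50.9 kcal/mol barrier in electronic energy above the separated molecules at M06-2X/def2-TZVP//B3LYP-D3(BJ)/def2-SVP in the gas phase. Between the two sides stands a reaction energy in electronic energy between the separate, relaxed molecules of the two sides at M06-2X/def2-TZVP//B3LYP-D3(BJ)/def2-SVP in the gas phase that comes to 4.4 kcal/mol. Set against B3LYP-D3(BJ)/def2-SVP, M06-2X/def2-TZVP//B3LYP-D3(BJ)/def2-SVP raises the barrier, counted from the separated molecules, by 8.3 kcal/mol, both in electronic energy in the gas phase.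

The same three questions go to the last level. The barrier comes out as a 52.2 kcal/mol barrier in electronic energy above the separated molecules at ωB97M-V/def2-TZVP//B3LYP-D3(BJ)/def2-SVP in the gas phase. For the two sides, the calculation has a reaction energy in electronic energy between the separate, relaxed molecules of the two sides at ωB97M-V/def2-TZVP//B3LYP-D3(BJ)/def2-SVP in the gas phase that comes to 5.3 kcal/mol. Set against B3LYP-D3(BJ)/def2-SVP, ωB97M-V/def2-TZVP//B3LYP-D3(BJ)/def2-SVP raises the barrier, counted from the separated molecules, by 9.6 kcal/mol, both in electronic energy in the gas phase.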